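`C1CC1[N+:7](=[CH2:4])[O-:1].C[C:3](C)=[S:6]`

What has to be made and broken here? Hold on to C4-S6 and O1-C3, and to the double bonds C4-N7 and S6-C3, while you read the reaction: `C1CC1[N+:7](=[CH2:4])[O-:1].C[C:3](C)=[S:6]>>C[C:3]1(C)[O:1][N:7](C2CC2)[CH2:4][S:6]1`. The step drawn here, read from left to right, is a 1,3-dipolar cycloaddition of a nitrone to a thiocarbonyl group.

What is the molecule on the left? It is the nitrone `C1CC1[N+:7](=[CH2:4])[O-:1]`: C4 is a methylene end, double-bonded to N7, and O1 is the oxygen on N7. As drawn, N7 carries a formal plus charge and O1 a formal minus charge. And its partner? That is `C[C:3](C)=[S:6]`, with the thiocarbonyl group made of C3 double-bonded to S6. Two methyl groups sit on C3, a cyclopropyl group sits on N7, and C4 carries two hydrogens.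

What do you find on the right? One molecule, `C[C:3]1(C)[O:1][N:7](C2CC2)[CH2:4][S:6]1`, a ring of five atoms with oxygen, nitrogen and sulfur in it. C4-S6 is a new bond, from the methylene end to the sulfur, and O1-C3 is a new bond, from the nitrone's oxygen to the thiocarbonyl carbon. What is gone? The two double bonds: C4-N7 drops to a single bond, and S6-C3 drops to a single bond. The formal charges on N7 and O1 are gone from the drawing as well, and both atoms stand neutral.

Everything here is at B3LYP-D3(BJ)/def2-SVP in the gas phase, the geometries and harmonic frequencies too; in this class two molecules become one; the two reaction energies told here are taken between the separate, relaxed molecules of the two sides, as the product side's energy less the reactant side's; each species counts as an ideal gas at 1 atm, 298.15 K. This step's reaction energy is -28.0 kcal/mol in electronic energy and -11.1 kcal/mol in free energy: a correction of +16.9 kcal/mol. By itself the entropy term is +14.5 kcal/mol: of two molecules' translation and rotation only one molecule's is left in the product; the rest of the correction, +2.4 kcal/mol, is zero-point energy and thermal enthalpy. For the 22,021 computed steps of whatever class in which two molecules become one, the largest with 28 non-hydrogen atoms, +18.1 kcal/mol is the median correction, and from +16.1 kcal/mol to +19.7 kcal/mol lie four in five; where no class is known, add 18.1 kcal/mol to the electronic reaction energy and keep a margin of 2.0 kcal/mol. That margin comes from the classes counted, most of them cycloadditions, and does not hold for every class: many steps that join two molecules add only about 15 kcal/mol. In this class by itself 40 steps are counted: a median correction of +16.9 kcal/mol, with four in five from +15.8 kcal/mol to +17.7 kcal/mol; this step lies inside that range. For a further step of the class: add 16.9 kcal/mol to its electronic reaction energy to obtain the one in free energy; margin 1.1 kcal/mol, as far as that range reaches from the median; neither margin says how accurate a reaction energy is at this level: each measures the spread of the correction. On this step the coarser rule gives -9.9 kcal/mol against -11.1 kcal/mol computed: 1.2 kcal/mol apart, inside the coarser rule's margin of 2.0 kcal/mol. With the class's median, -28.0 kcal/mol plus 16.9 kcal/mol, the estimate for this step, -11.1 kcal/mol, meets the computed value to the tenth; on this step the class's rule is the closer of the two.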